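In `C[Si](C)(C)C[N:8]=[N+:3]=[N-:1].C[C:6]#[C:9]Br>>C[Si](C)(C)C[n:8]1[n:3][n:1][c:6](C)[c:9]1Br`, two bonds have to be made, N8-C9 and N1-C6, while N8-N3, N3-N1 and C9-C6 stay in place as bonds of a changed order. The step drawn here, read from left to right, is a 1,3-dipolar cycloaddition of an azide to an alkyne.

The azide is a chain of three nitrogen atoms, N8, N3 and N1, drawn with a double bond between N8 and N3 and another between N3 and N1. N3 carries a formal positive charge and N1 a formal negative charge, and N8 carries no formal charge. N8 is the substituted end of the chain: it bears a methylene carbon, and this carbon is attached to a silicon atom with three methyl groups. N1 is the open end and bears no substituent. In the second molecule, C6 and C9 are joined by a triple bond, C6 carries a methyl group and C9 carries a bromine atom. Neither alkyne carbon bears a hydrogen atom.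

As drawn, the substituted end of the azide, N8, meets the bromine-bearing carbon C9 in the new bond N8-C9, and the open end, N1, meets the methyl-bearing carbon C6 in the new bond N1-C6. N8-N3 and N3-N1, each drawn double in the azide, become ring bonds of the product, and so does C9-C6, drawn triple in the alkyne. The methylene carbon, the silicon atom, the methyl group and the bromine atom keep their bonds as drawn. The product is one molecule with a new five-membered ring of N8, N3, N1, C6 and C9, in which N8 bears the methylene group with its silicon, C6 the methyl group and C9 the bromine atom, while N3 and N1 stand in the ring as unsubstituted nitrogen atoms.

Both barriers count from the separated molecules, at B3LYP-D3(BJ)/def2-SVP, with geometries and harmonic frequencies of that level, as ideal gases at 298.15 K and 1 atm each; in this class two molecules meet at the saddle point. The Gibbs free energy of activation is the electronic barrier plus the changes in zero-point energy and thermal enthalpy, plus the entropy term, which is minus the temperature times the change in entropy. 13.5 kcal/mol in electronic energy, 25.8 kcal/mol in free energy: a correction of +12.3 kcal/mol. Two molecules become one unit at the saddle point, so free motion turns into vibration: the entropy term alone comes to +12.0 kcal/mol. Over 132 counted reactions of the class: a median of +12.4 kcal/mol, +11.5 kcal/mol to +14.1 kcal/mol for four in five; here it lies inside that range. What to try on a further reaction of the class: add 12.4 kcal/mol, allow a margin of 1.7 kcal/mol; at least four cases in five stayed inside that. 13.5 kcal/mol plus 12.4 kcal/mol makes 25.9 kcal/mol; computed: 25.8 kcal/mol; the gap, 0.1 kcal/mol, lies inside the margin.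

How often such an estimate holds was counted on some computed cases of the class; for further cases it may hold less often.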